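The reaction is `C[C@:3]12[C@H]([CH2:1][O:5]1)[CH2:9]2>>C[C:3]1=[O+:5][CH-:1][C@@H]1[CH3:9]`. As drawn, the reactant is a bicycle in which a cyclopropane and an oxetane share one carbon-carbon bond, with a methyl group on the ring-fusion carbon next to oxygen. The product keeps the four-membered ring alone, drawn with a positive formal charge on oxygen and a negative one on the neighbouring carbon. C3-C9 breaks, C1-H1 breaks and C9-H1 forms.

The IAO charges on the named atoms, at B3LYP-D3(BJ)/def2-SVP, in e, each at the reactant end of the path, at the transition state and at the product end: C1 -0.02, -0.12, -0.15; H1 0.12, 0.15, 0.14; C9 -0.29, -0.46, -0.37; C3 0.24, 0.25, 0.14; O5 -0.43, -0.22, -0.18. C9 is the methylene carbon of the cyclopropane and ends as the methyl group on the four-membered ring; on the way to the transition state C9 has become more negative by 0.17 e: the largest such shift among the named atoms. O5 is the ring oxygen, bonded to the methyl-bearing carbon C3 and to C1, and among the named atoms O5 has become more positive by 0.21 e on the way to the transition state, more than any other.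

The Wiberg bond orders (IAO basis, at B3LYP-D3(BJ)/def2-SVP) of the bonds that change, again at the reactant end of the path, the transition state and the product end: C9-H1 0.00, 0.48, 0.96; C1-H1 0.94, 0.46, 0.00; C3-C9 0.96, 0.28, 0.01; C3-O5 0.94, 1.28, 1.25. C3-C9 is the cyclopropane bond that joins the methylene carbon to the ring-fusion carbon next to oxygen, and C9-H1 is the bond that completes the methyl group; of the bonds that form or break, C3-C9, which breaks, has come furthest at the transition state, 72% of its change in bond order, and C9-H1, which forms, least, 49%. H1 starts on C1, the oxetane methylene carbon next to oxygen. In the mode that belongs to the single imaginary frequency of 1701i cm-1 at the transition state, C9-H1 and C1-H1 have the largest shares of the stretching of the three forming and breaking bonds: 51% and 49%. Added up over the changing bonds that end at one atom, the Wiberg orders at the reactant end of the path, at the transition state and at the product end come to: C9 (C9-H1 and C3-C9): 0.96, 0.76, 0.97, lowest at the transition state. For the opening of the cyclopropane with the passage of H1, the calculation finds a barrier of 85.8 kcal/mol in electronic energy above the minimum at the reactant end of the path at ωB97M-V/def2-TZVP//B3LYP-D3(BJ)/def2-SVP in the gas phase.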